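How high is the barrier of this step? We write the step across the board: `[Rh+2:2]<-1<-2<-3<-4(<-[c]5([c]1(C)[c]2([c-]4([c]35C)C)C)C)([O:5]C(=[O:1])C(C)(C)C)<-[n:3]1c(N2CCCCC2)n(c(=O)c(c1-c1occ[cH:4]1)C#N)C>>[Rh+2:2]<-1<-2<-3<-45(<-[c]6(C)[c]4([c-]1(C)[c]3([c]62C)C)C)(<-[O:5]=C(C(C)(C)C)[OH:1])<-[n:3]1c(N2CCCCC2)n(C)c(=O)c(C#N)c1-c1occ[c:4]15`. The step is a carbon-hydrogen cleavage at rhodium in which a bound carboxylate takes the hydrogen. Arrows mark atoms through which ligands lend electrons to the metal, and neighbouring carbons with arrows are held side-on as one unit. OrbMol v2 (a neural network potential) supplied the energies and geometries. In the drawing Rh2-C4 and H4-O1 form while C4-H4 breaks. The ligands of Rh2 at the start include pentamethylcyclopentadienyl and pivalate. We also find a pyrimidinone ring on Rh2 through N3, with a piperidine ring on the carbon at N3's one side and a furan ring on the carbon at its other side. That furan ring carries C4, and the pivalate sits on Rh2 through O5 and leaves O1 without a bond to the metal. At the start C4 touches Rh2, though no bond is drawn. The system holds one positive charge in all, and no counterion was included.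

The forecaster had the drawing, the kind of step and a note on the starting form, and no number. It reasoned that C4 was already pre-associated with a cationic, electron-poor rhodium, so little approach cost remained and the step came down mainly to a proton shift from C4 to O1, the free and fairly basic oxygen of the pivalate. It took the electron-rich furan to bond readily to the metal, while the cyano and carbonyl groups weakened N3 as a donor and kept rhodium electrophilic, and both effects pointed to a low barrier. It weighed the piperidine beside N3, which strained the start, against the twist the ring needed to close the metallacycle, and settled on a low figure. For the product it set the new bonds to carbon and to hydrogen, and the acid held through its carbonyl oxygen, against the lost carbon-hydrogen bond and the stronger carboxylate hold on the metal, and judged the step modestly downhill. It pictured the saddle point as early to central, with the proton still nearer to carbon.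

Now we turn to the calculation and follow the hydrogen along the path. In the reactant form C4-H4 is 1.09 Å, at the saddle point 1.33 Å. The forecast of 1.33 Å for C4-H4 in the transition structure met the computed value. H4-O1 moves from 1.28 Å in the transition structure to 0.98 Å in the product form. The angle C4-H4-O1 measures 172° at the transition state. We then watch the metal take up its carbon. Rh2-C4 comes to 2.22 Å at the saddle, against 2.56 Å in the reactant form and 2.03 Å in the product form. The forecast of 2.22 Å for Rh2-C4 at the transition state met the computed value. At the saddle point the angle O5-Rh2-C4 comes to 95°. At the transition state the angle N3-Rh2-C4 is 76°, in the product form 78°. Next we check the atoms that stay on Rh2 throughout. Rh2-O5 runs from 2.07 Å through 2.10 Å at the saddle point to 2.17 Å. Rh2-N3 moves from 2.21 Å in the reactant form to 2.24 Å at the saddle point and to 2.23 Å in the product form.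

We come to the energies. OrbMol v2 was fitted to ωB97M-V/def2-TZVPD; a small network taught at that level on like steps corrected the electronic energies. Zero-point energy is left out of the electronic energies, and a hydrogen moves in this step. The barrier is counted from the form with a free carboxylate arm, not from the chelate. The measure is gas-phase electronic energy, from the starting form. The path makes a climb of 9.8 kcal/mol to the saddle point. The path was followed from one starting conformer. On the barrier the forecaster said 11.0 kcal/mol, which is 1.2 kcal/mol too high. Counted from the start, the final form is 4.8 kcal/mol lower. On the end minus the start the forecaster named -4.0 kcal/mol, which is 0.8 kcal/mol too high. The earlier and later steps of the cycle were left out.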